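What happens to this ring on the way from left to right, and how high is the climb?

Start from the drawing, `C[C@H:4]1[CH:7]=[C:6](C(=O)C(F)(F)F)[CH2:8][S:3]1(=O)=O>>C/[CH:4]=[CH:7]/[C:6](C(=O)C(F)(F)F)=[CH2:8].O=[S:3]=O`, and read off which groups sit where. The reactant is a five-membered ring with one sulfur in it, and that sulfur carries two oxygens. S3 is bonded to C4 and to C8. C4 bears a methyl group and one hydrogen, while C8 is a plain methylene. Next to C8 stands C6, which bears the trifluoroacetyl group and is double-bonded to C7, and C7 is joined to C4.

Now compare the two sides. Two bonds break, C4-S3 and C8-S3, and the drawing shows no new bond. C4-C7 rises to a double bond, C6-C8 rises to a double bond, and C7-C6 drops to a single bond.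

The step drawn here, read from left to right, is a cheletropic loss of sulfur dioxide from a 3-sulfolene to a diene.

What could one foresee from the structures alone? The forecaster expected one transition state and no intermediate. The forecaster reasoned that the methyl group on C4 should stabilise partial positive or radical character better than the methylene C8 could, so C4-S3 should change before C8-S3. The forecaster pictured the transition state as central, with both carbon-sulfur bonds stretched but unbroken at that point. The forecaster assumed that the loss would need heating and that conjugation with the trifluoroacetyl group would trim the cost.

Now we walk the path. What follows is electronic energy at B3LYP-D3(BJ)/def2-SVP in the gas phase wherever nothing else is named, with each barrier counted from the minimum at the reactant end of the path. Bond orders are Wiberg bond orders in the IAO basis and charges are IAO charges.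

Now the shape of the path. The blind forecast that the path would run in one stage holds: the path has a single stage.

Turn to S3 and its two carbon neighbours on the climb: at 50% of the stretch of the path in which the bonds change the electronic energy at B3LYP-D3(BJ)/def2-SVP in the gas phase is 18.4 kcal/mol above the minimum at the reactant end of the path, with C4-S3 at 2.41 Å (bond order 0.31), C8-S3 at 2.13 Å (0.47).

Where does the transition state lie? The transition state lies at 55% of the stretch of the path in which the bonds change. The blind forecast that the transition state would be central holds: judged by how far the bond changes have come at the transition state, 56% on average (under 40% early, over 60% late), the transition state is central; the per cent of the stretch says where it lies on the way, which is another measure.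

Do C4-S3 and C8-S3 change together or one after the other? C4-S3 is half changed at 44% of the stretch of the path in which the bonds change. C8-S3 is half changed at 57% of that stretch. At the transition state, C4-S3 is further along than C8-S3. On the sequence, the blind forecast that C4-S3 would change before C8-S3 along the path has the numbers leaning in its favour: they put C4-S3 ahead, though not by enough on every measure for a firm call.

How high is the climb? The calculation gives a 31.8 kcal/mol barrier in electronic energy above the minimum at the reactant end of the path at ωB97M-V/def2-TZVP//B3LYP-D3(BJ)/def2-SVP in the gas phase. The path itself carries an 18.6 kcal/mol barrier in electronic energy above the minimum at the reactant end of the path at B3LYP-D3(BJ)/def2-SVP in the gas phase. The blind forecast of 31.0 kcal/mol for the barrier in electronic energy above the minimum at the reactant end of the path at B3LYP-D3(BJ)/def2-SVP in the gas phase lies 12.4 kcal/mol over the calculated value.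

Beyond the saddle point, look once more at S3 and its two carbon neighbours: at 98% of the stretch of the path in which the bonds change the electronic energy at B3LYP-D3(BJ)/def2-SVP in the gas phase is 8.8 kcal/mol above the minimum at the reactant end of the path, with C4-S3 at 2.89 Å (bond order 0.05), C8-S3 at 2.83 Å (0.06). The point at 98% of that stretch is not the path's end: its energy stands 7.8 kcal/mol above the minimum at the product end of the path. The step has a reaction energy of 1.0 kcal/mol in electronic energy between the minima at the two ends of the path at B3LYP-D3(BJ)/def2-SVP in the gas phase. This step's reaction energy is better taken from ωB97M-V/def2-TZVP, which on the same geometries gives +12.9 kcal/mol.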